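Groups on the reacting atoms, straight off the drawing `COCC[CH:3]=[O+:9][BH3-:1]>>COCC[CH2:3][O:9][BH2:1]`: C3 is the formyl carbon of an aldehyde, carrying one hydrogen and a methylene group, and that methylene leads through a second methylene to a methoxy group. C3 is double-bonded to O9, which bears a formal plus charge and is bound to B1. B1 carries three hydrogens, one of them H1, and a formal minus charge. The reactant is a single molecule: borane held on the carbonyl oxygen of this methoxy aldehyde, with the two formal charges on neighbouring atoms. In the step, H1 moves from boron to carbon: the B1-H1 bond breaks, the H1-C3 bond forms, and C3-O9 drops to a single bond. The product is a neutral alkoxyborane: C3 now bears two hydrogens, O9 is uncharged and links C3 to B1, and B1 has two hydrogens and no formal charge.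

A card (the numbers of one class's reactions, counted together) of this reaction's class rests on 44 reactions that we have computed ourselves; each is, as drawn, a hydride shift from boron to carbon in the Lewis adduct of a borane and a carbonyl compound; these reactions all start from the adduct of an aldehyde whose formyl group stands on a CH2 group, and borane or dimethylborane, and have their barrier counted from that adduct, not from the free reactants. Measured from the minimum at the reactant end of the path, every barrier here is an electronic energy at ωB97M-V/def2-TZVP//B3LYP-D3(BJ)/def2-SVP in the gas phase. The card's barriers: median 12.6 kcal/mol; eight in ten from 9.7 kcal/mol to 14.0 kcal/mol. Estimating each member by the median of all the others gives a mean absolute error of 1.6 kcal/mol, and 73% of the members come out within two kcal/mol. For this reaction, left out of the count, the card says 12.5 kcal/mol. The calculation on this reaction itself puts the barrier at 13.4 kcal/mol. Against the card's middle eight tenths this barrier lies inside the span. Estimate and calculation lie 0.9 kcal/mol apart, the estimate too low; on the mean the card errs by 1.6 kcal/mol, so this miss is the smaller. At the saddle point, the card has H1-C3 between 1.92 Å and 2.12 Å in eight of ten reactions and estimates 2.03 Å; calculated: 2.11 Å; the card has B1-H1 between 1.24 Å and 1.26 Å in eight of ten reactions and estimates 1.25 Å; calculated: 1.24 Å.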